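`CC(=O)O/[C:7](=[CH:3]/[O:5][C:8](C)=O)[C:4](C)=[O:2]>>CC(=O)O/[C:7]([CH:3]=[O:5])=[C:4](\C)[O:2][C:8](C)=O`

`C[C:8](=O)[O:5]/[CH:3]=[C:7](/CC#N)[C:4](C)=[O:2]>>C[C:8](=O)[O:2]/[C:4](C)=[C:7](/CC#N)[CH:3]=[O:5]`

Each of the two reactions drawn here, read from left to right, is a 1,5-shift of an acyl group between the two oxygens of an enol ester of a 1,3-dicarbonyl compound.

Common to the acetoxy member and the cyanomethyl member is a five-atom chain, O2-C4-C7-C3-O5, with an acetyl group on its O5 end. Each reactant is an enol ester at that end: C3 carries one hydrogen and O5, and it is double-bonded to C7. At the other end stands a methyl ketone, whose carbonyl carbon C4 carries a methyl group and is double-bonded to O2. In both reactions the acetyl carbon C8 changes oxygen: the bond O2-C8 forms and the bond O5-C8 breaks. C4-C7 rises to a double bond, C3-O5 rises to a double bond, O2-C4 drops to a single bond and C7-C3 drops to a single bond. The one group that differs stands on C7, the middle atom of the chain: an acetoxy group, bonded through its oxygen, in the acetoxy member, and a cyanomethyl group, bonded through its methylene carbon, in the cyanomethyl member. C7 stands two bonds from O2 and two from O5, and neither the forming nor the breaking bond ends on it. Each product is an aldehyde at C3, with O5 as its carbonyl oxygen, and an enol ester at O2.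

Which barrier is the lower is said only for gaps over 1.0 kcal/mol; no structure is optimised anew in the solvent model: the geometries are the gas-phase ones; for either member a barrier is the height above the reactant at its lowest located minimum; all barriers here are electronic energies from one level, B3LYP-D3(BJ)/def2-SVP. In the gas phase, the acetoxy member has a barrier of 16.8 kcal/mol and the cyanomethyl member one of 18.0 kcal/mol; the acetoxy member's is the lower by 1.2 kcal/mol. In a conductor-like polarizable continuum model of toluene the barrier is 17.6 kcal/mol for the acetoxy member and 18.0 kcal/mol for the cyanomethyl member: the two lie 0.4 kcal/mol apart, too close to call. From the gas phase to the conductor-like model of toluene the acetoxy member's barrier moves by +0.8 kcal/mol and the cyanomethyl member's by 0.0 kcal/mol: the gap (the cyanomethyl member's barrier less the acetoxy member's) goes from +1.2 kcal/mol to +0.4 kcal/mol and so moves by 0.8 kcal/mol. With 311 pairs of 235 reactions of this class counted, barriers move by 0.3 kcal/mol in the median, gaps by 0.2 kcal/mol, each taken without its sign; in eight of ten pairs the gap moves by 0.5 kcal/mol at most; where the gap is called in the gas phase, in 175 pairs, the order holds in the conductor-like model of toluene in 158, turns in none and is too close to call in 17; this pair is among those counted. Turning to a further pair of the class, what the gap is in the gas phase serves as the estimate in the conductor-like model of toluene, and eight of ten stay within 0.5 kcal/mol of that; a single barrier moves further, though by less than twice as much: 0.3 kcal/mol in the median against 0.2 kcal/mol; these numbers are on the change of medium alone, not on how true the continuum model is. The gap of this pair moves by 0.8 kcal/mol, which lies beyond the 0.5 kcal/mol that covers eight cases of ten; the order of the two is called in the gas phase and too close to call in the conductor-like model of toluene.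

How often such an estimate holds was counted on some computed cases of the class; for further cases it may hold less often.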